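The drawing comes first: `FC(F)(F)/[CH:3]=[CH:5]/[CH:7]=[CH2:4].C[C:6](C)=[CH:8][N+](=O)[O-]>>C[C:6]1(C)[CH2:4][CH:7]=[CH:5][C@@H:3](C(F)(F)F)[C@H:8]1[N+](=O)[O-]`. C3 carries the trifluoromethyl group, and C4 at the far end of the chain is a bare methylene end. On the other molecule, C8 carries the nitro group and C6 carries two methyl groups. The drawing asks for two new bonds, C4-C6 and C3-C8. C7-C5 rises to a double bond, while C4-C7, C5-C3 and C6-C8 each drop to a single bond. The product holds a six-membered ring.

The step drawn here, read from left to right, is a Diels-Alder reaction.

The transition state is endo with respect to the nitro group, and its reacting atoms form a ring of six atoms. How high does that saddle point stand? And before any figure earns the name of the barrier, what has to be known: which kind of energy, and counted from where?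

Any figure needs its terms: energies are given in electronic energy at ωB97M-V/def2-TZVP//B3LYP-D3(BJ)/def2-SVP in the gas phase and a barrier is counted from the separated molecules, unless something else is named. On those terms the step has a barrier that comes to 23.2 kcal/mol above the separated molecules, in electronic energy at ωB97M-V/def2-TZVP//B3LYP-D3(BJ)/def2-SVP in the gas phase.

Can the bare electronic energy be trusted alone? Zero-point energy is the vibrational energy that a molecule keeps even in its lowest state. With that term, the step has a barrier that comes to 25.2 kcal/mol above the separated molecules, in electronic energy with zero-point energy at ωB97M-V/def2-TZVP//B3LYP-D3(BJ)/def2-SVP in the gas phase. What do the thermal terms do? The calculation arrives at a barrier that comes to 24.2 kcal/mol above the separated molecules, in enthalpy at ωB97M-V/def2-TZVP//B3LYP-D3(BJ)/def2-SVP in the gas phase.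

What happens once free energy is the question? The harmonic treatment yields a barrier that comes to 40.0 kcal/mol above the separated molecules, in free energy (harmonic, 1 atm) at ωB97M-V/def2-TZVP//B3LYP-D3(BJ)/def2-SVP in the gas phase. Do the low modes matter? Treated after Grimme, they yield a barrier that comes to 40.2 kcal/mol above the separated molecules, in free energy (low modes after Grimme, 1 atm) at ωB97M-V/def2-TZVP//B3LYP-D3(BJ)/def2-SVP in the gas phase. The standard state is one more choice to check. The harmonic treatment, with the standard state changed, brings a barrier that comes to 38.1 kcal/mol above the separated molecules, in free energy (harmonic, 1 M) at ωB97M-V/def2-TZVP//B3LYP-D3(BJ)/def2-SVP in the gas phase. The same standard state with the low modes after Grimme brings a barrier that comes to 38.3 kcal/mol above the separated molecules, in free energy (low modes after Grimme, 1 M) at ωB97M-V/def2-TZVP//B3LYP-D3(BJ)/def2-SVP in the gas phase.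

Counted from what, though? The two partners also form a complex, a minimum of its own at the reactant end of the path. From that complex the step has a barrier that comes to 26.2 kcal/mol above the complex of the two partners, in electronic energy at ωB97M-V/def2-TZVP//B3LYP-D3(BJ)/def2-SVP in the gas phase. The harmonic free energy from the same complex comes out as a barrier that comes to 32.0 kcal/mol above the complex of the two partners, in free energy (harmonic, 1 M) at ωB97M-V/def2-TZVP//B3LYP-D3(BJ)/def2-SVP in the gas phase.

Where does the step lead? The step has a reaction energy of -35.0 kcal/mol between the minima at the two ends of the path, in electronic energy at ωB97M-V/def2-TZVP//B3LYP-D3(BJ)/def2-SVP in the gas phase. The path shows a reaction energy of -30.4 kcal/mol between the minima at the two ends of the path, in electronic energy at B3LYP-D3(BJ)/def2-SVP in the gas phase.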